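We begin with what the forecaster had on the board: the two structures, the bonds that change, the level, the medium and the question. It had no number from the calculation, neither a length nor an energy. We write the step out: `C[C@@]12[C@@H](CCC(C)(C)[C@H]2CC=C([C@@H]1[CH:4]=[O:1])C=O)O.C([C@H]1[N:10]([C:9]2CCCC[CH:5]=2)CCC1)([OH:6])=O>>C1C[C@@H](O)[C@@]2([C@@H]([C@H:4]([OH:1])[C@H:5]3/[C:9](CCCC3)=[N+:10]3\CCC[C@H]3C(=O)[O-:6])C(=CC[C@@H]2C1(C)C)C=O)C`

In kind, the step is an addition of a proline enamine to an aldehyde.

Let us read the drawing. The substrate carries two aldehyde groups, and in the labelled one C4 is doubly bonded to O1. In the cyclohexanone proline enamine, C9 bears N10 and is doubly bonded to C5, while the carboxylic acid holds H6 on O6. In the product, C4 and C5 are joined and O1 carries the former H6 as a hydroxyl group. C9-C5 has dropped to a single bond, N10 is doubly bonded to C9 and bears a formal positive charge, and O6 belongs to a carboxylate with a formal negative charge. As drawn, C4-C5 forms, O1-H6 forms and H6-O6 breaks.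

The forecaster reasoned that separating charge would be costly, so the proton should keep pace with the new carbon-carbon bond. The forecaster expected O1 to become strongly basic and to pull hard on H6. The forecaster pictured H6 very slightly nearer O1 than O6, with both distances stretched from a normal oxygen-hydrogen bond. For the height, the forecaster reasoned that acid catalysis and the proton transfer should offset much of the charge build-up. It argued that the quaternary centre near C4 should raise the barrier above that of a small aldehyde.

Now we turn to the calculation. The source of both energies and geometries is the neural network potential OrbMol v2. The measure is gas-phase electronic energy, from the partners' complex, unless said otherwise.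

The height comes first, and here we have a barrier that comes to 9.7 kcal/mol. The blind forecast of 13.0 kcal/mol for the barrier proved 3.3 kcal/mol too high. Over the whole step we note a -5.4 kcal/mol reaction energy from the first minimum to the last. One initial conformer underlies the barrier.

Next we draw the saddle point itself. The saddle point has C4-C5 at 2.03 Å at the transition state, and the product has C4-C5 at 1.57 Å at the path's product end. The bond orders are Wiberg values, by GFN2-xTB. Around the new carbon-carbon bond the saddle point shows C4-C5 with a bond order of 0.41 in the transition state, with C9-C5 with a bond order of 1.34 and N10-C9 with a bond order of 1.37. At the carbonyl group we find C4-O1 with a bond order of 1.45. For the two bonds to H6 the saddle point shows O1-H6 with a bond order of 0.12 and H6-O6 with a bond order of 0.72.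

Now the distances around H6, taking the side of O1. The product has O1-H6 measuring 1.00 Å at the product end, and the saddle point has O1-H6 measuring 1.57 Å at the transition state. The guess of 1.20 Å for O1-H6 turned out 0.37 Å too short.

On the side of O6, the reactant has an H6-O6 separation of 0.98 Å at the reactant end, and the saddle point has an H6-O6 separation of 1.01 Å at the transition state. The guess of 1.22 Å for H6-O6 lay 0.21 Å too long. The potential approximates ωB97M-V/def2-TZVPD. One shift fitted to DFT on related steps lowered the energy of the saddle point by three tenths of a kcal/mol.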